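What happens in this step, and how far does its barrier differ between two kinds of calculation, and what do I allow for on a next step like it?

Take the drawing and look at what sits on the reacting atoms: `C[C@@H:4](C(F)(F)C(F)(F)F)/[CH:2]=[CH:6]\[CH:1]=[CH2:7]>>C/[C:4](C(F)(F)C(F)(F)F)=[CH:2]\[CH:6]=[CH:1]/[CH3:7]`. The step drawn here, read from left to right, is a [1,5]-sigmatropic hydrogen shift.

In the reactant `[CH2:7]=[CH:1]/[CH:6]=[CH:2]\[C@@H:4](C)C(F)(F)C(F)(F)F`, C4 is a saturated carbon and a stereocentre. It carries four different groups: a methyl group, a pentafluoroethyl group, the hydrogen H4 and the alkene carbon C2. The five fluorine atoms all stand on the pentafluoroethyl group, and the carbons C4, C2, C6, C1 and C7 bear none. From C4 the chain runs on through C2, C6 and C1 to C7. C2 and C6 share a double bond, drawn cis, with C4 and C1 on the same side of it. C6 and C1 share a single bond, and C1 and C7 share a double bond that ends the chain in a methylene group. C2, C6 and C1 each bear one hydrogen, and C7 bears two. The reactant is a conjugated diene, with C4 attached at one of its ends.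

Now the changes between the two drawings. H4-C4 breaks and H4-C7 forms. C4-C2 rises to a double bond, and so does C6-C1. C2-C6 drops to a single bond, and C1-C7 drops to a single bond.

The product `[CH3:7]/[CH:1]=[CH:6]\[CH:2]=[C:4](/C)C(F)(F)C(F)(F)F` is a conjugated diene in which C7 is a methyl group that holds the former H4. C4 is an alkene carbon bearing the methyl and pentafluoroethyl groups, and the molecule has no stereocentre. The double bond between C6 and C1 is drawn cis, with C2 and C7 on the same side of it.

Counted from the reactant at its lowest located minimum: electronic energies, gas phase, geometries from B3LYP-D3(BJ)/def2-SVP throughout. From B3LYP-D3(BJ)/def2-SVP to B3LYP-D3(BJ)/def2-TZVP this step's barrier goes from 36.7 kcal/mol to 38.4 kcal/mol: by +1.7 kcal/mol. The 502 steps of its class computed alike show +1.4 kcal/mol in the median for that change, eight of ten between +0.7 kcal/mol and +1.9 kcal/mol: this step lies inside that span. For a next step of this class computed alike: add the class's median to the barrier at B3LYP-D3(BJ)/def2-SVP and allow for 0.7 kcal/mol: so near the sum came to the barrier at B3LYP-D3(BJ)/def2-TZVP in eight of ten or more of these steps. On this step itself 36.7 kcal/mol with the median added gives 38.1 kcal/mol, 0.3 kcal/mol from the 38.4 kcal/mol at B3LYP-D3(BJ)/def2-TZVP: within that allowance.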